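At the reactant end nothing has changed yet, and there are simply two molecules to read. One is `Br[C:7]#[N+:4][O-:3]`, a short chain: bromine on C7, C7 drawn with a triple bond to N4, and N4 carrying O3, with a formal positive charge on nitrogen and a formal negative charge on oxygen. The other is `O=C1C=CC(=O)[CH:2]=[C:1]1Cl`, a six-membered ring with two carbonyl groups and two ring double bonds. One of these double bonds, C1-C2, has chlorine on C1 and a hydrogen on C2. The second ring double bond carries only hydrogens and appears unchanged in the product.

The product is `O=C1C=CC(=O)[C@H:2]2[O:3][N:4]=[C:7](Br)[C@@:1]12Cl`. Comparing the drawings shows what has to happen. C7-C1 forms and O3-C2 forms, so the three-atom chain is stitched across the chlorinated double bond and a new five-membered ring is fused onto the old six-membered one. C1-C2 drops to a single bond. C7-N4 goes from the drawn triple bond to a double bond. Bromine stays on C7, chlorine stays on C1, and C1 and C2 both become stereocentres at the ring fusion.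

That leaves a handful of things the drawings cannot tell. Where along the path does the transition state lie? How high is it? How far has each of the two new bonds come at a given point? Is there any stop on the way?

Two conventions are needed to follow the path. For the bonds, bond orders are Wiberg bond orders in the IAO basis and charges are IAO charges. For the energies, unless something else is named, an energy here is an electronic energy at B3LYP-D3(BJ)/def2-SVP in the gas phase, and a barrier is counted from the complex of the two partners.

Start with the two gaps that must close, carbon to carbon and oxygen to carbon. In the calculation, 2% into the stretch of the path in which the bonds change, the electronic energy at B3LYP-D3(BJ)/def2-SVP in the gas phase stands at 7.1 kcal/mol above the complex of the two partners; C7-C1 is 2.59 Å long (bond order 0.05), O3-C2 is 2.51 Å long (0.06).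

The next thing to find is the top of the path, where the reacting atoms C7, N4, O3, C2 and C1 form a ring of five atoms. According to the computed path, the transition state comes at 36% of the stretch of the path in which the bonds change, and judged by how far the bond changes have come, the transition state is early. On the matter of a stop along the way, the path has a single stage.

How do the two new bonds pace themselves? For the carbon-carbon bond, C7-C1 reaches half of its change at 50% of the stretch of the path in which the bonds change. For the oxygen-carbon bond, O3-C2 reaches half of its change at 56% of that stretch.

Beyond the top, look again at the same two distances and at where the energy stands relative to the starting complex. The calculation finds that 74% into the stretch of the path in which the bonds change, the electronic energy at B3LYP-D3(BJ)/def2-SVP in the gas phase stands at 4.2 kcal/mol below the complex of the two partners; C7-C1 is 1.72 Å long (bond order 0.80), O3-C2 is 1.88 Å long (0.64).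

What remains is the height of the climb itself. The path's own level gives a 14.0 kcal/mol barrier in electronic energy above the complex of the two partners at B3LYP-D3(BJ)/def2-SVP in the gas phase. A second energy evaluation on the same geometries yields a 16.4 kcal/mol barrier in electronic energy above the complex of the two partners at ωB97M-V/def2-TZVP//B3LYP-D3(BJ)/def2-SVP in the gas phase.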